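The cyclic sulfide `C1CC[S:4]CC1` is a saturated ring of six atoms, five of them carbon and one sulfur. Its sulfur, S4, is bonded to two methylene groups and carries no other substituent. In `COC(=O)[CH2:7][Br:9]` the methylene carbon C7 bears the bromine Br9 on one side and the ester group on the other. The step as drawn is `C1CC[S:4]CC1.COC(=O)[CH2:7][Br:9]>>COC(=O)[CH2:7][S+:4]1CCCCC1.[Br-:9]`. The step drawn here, read from left to right, is a bimolecular alkylation of a sulfide by an alkyl halide to a sulfonium salt. S4-C7 forms and C7-Br9 breaks. Two neutral molecules thus give a sulfonium cation and a bromide anion.

The forecaster reasoned that the ester group beside C7 would delocalize the charge building up in the transition state. It reasoned that bromide would be a good leaving group with a weak carbon-bromine bond. The forecaster judged that the soft sulfur would be well matched to a soft electrophilic carbon. It assumed that the two methylene neighbours of S4 would leave the approach open. All of this should place the barrier below that of an ordinary primary alkyl bromide. For the reaction energy, one would expect charge separation to be the governing feature. The forecaster argued that the surrounding medium would stabilize both ions. It also thought that a reasonably strong new carbon-sulfur bond would replace a weak carbon-bromine bond. The products were expected to end below the separated reactants.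

Barriers are counted from the separated molecules; unless something else is named they are given in electronic energy, in a conductor-like polarizable continuum model of acetonitrile, at ωB97M-V/def2-TZVP//B3LYP-D3(BJ)/ma-def2-SVP (with p functions on hydrogen); the geometries were optimised in that medium too. The calculation finds a barrier in electronic energy above the separated molecules at ωB97M-V/def2-TZVP//B3LYP-D3(BJ)/ma-def2-SVP (with p functions on hydrogen) in a conductor-like polarizable continuum model of acetonitrile that comes to 14.6 kcal/mol. As for the height of this saddle point, the blind forecast of 15.0 kcal/mol for the barrier in electronic energy above the separated molecules at ωB97M-V/def2-TZVP//B3LYP-D3(BJ)/ma-def2-SVP (with p functions on hydrogen) in a conductor-like polarizable continuum model of acetonitrile came out 0.4 kcal/mol too high, which counts as a hit.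

The same saddle point can be quoted in other kinds of energy. Zero-point energy is the vibrational energy that a molecule keeps even in its lowest vibrational state. With this term included, the step has a barrier in electronic energy with zero-point energy above the separated molecules at ωB97M-V/def2-TZVP//B3LYP-D3(BJ)/ma-def2-SVP (with p functions on hydrogen) in a conductor-like polarizable continuum model of acetonitrile that comes to 15.3 kcal/mol. Going from electronic energy to electronic energy with zero-point energy at B3LYP-D3(BJ)/ma-def2-SVP (with p functions on hydrogen) in a conductor-like polarizable continuum model of acetonitrile moves the barrier, counted from the separated molecules, by 0.7 kcal/mol, which counts as about the same. Enthalpy is the next kind, and here the step has a barrier in enthalpy above the separated molecules at ωB97M-V/def2-TZVP//B3LYP-D3(BJ)/ma-def2-SVP (with p functions on hydrogen) in a conductor-like polarizable continuum model of acetonitrile that comes to 15.5 kcal/mol. Going from electronic energy to enthalpy at B3LYP-D3(BJ)/ma-def2-SVP (with p functions on hydrogen) in a conductor-like polarizable continuum model of acetonitrile moves the barrier, counted from the separated molecules, by 0.9 kcal/mol, which counts as about the same. Free energy comes next, with a barrier in free energy (harmonic, 1 atm) above the separated molecules at ωB97M-V/def2-TZVP//B3LYP-D3(BJ)/ma-def2-SVP (with p functions on hydrogen) in a conductor-like polarizable continuum model of acetonitrile that comes to 27.0 kcal/mol. Going from electronic energy to free energy (harmonic, 1 atm) at B3LYP-D3(BJ)/ma-def2-SVP (with p functions on hydrogen) in a conductor-like polarizable continuum model of acetonitrile raises the barrier, counted from the separated molecules, by 12.4 kcal/mol. The treatment of the low modes gives a barrier in free energy (low modes after Grimme, 1 atm) above the separated molecules at ωB97M-V/def2-TZVP//B3LYP-D3(BJ)/ma-def2-SVP (with p functions on hydrogen) in a conductor-like polarizable continuum model of acetonitrile that comes to 28.1 kcal/mol. Going from electronic energy to free energy (low modes after Grimme, 1 atm) at B3LYP-D3(BJ)/ma-def2-SVP (with p functions on hydrogen) in a conductor-like polarizable continuum model of acetonitrile raises the barrier, counted from the separated molecules, by 13.5 kcal/mol. The standard state is the last choice, and it gives a barrier in free energy (harmonic, 1 M) above the separated molecules at ωB97M-V/def2-TZVP//B3LYP-D3(BJ)/ma-def2-SVP (with p functions on hydrogen) in a conductor-like polarizable continuum model of acetonitrile that comes to 25.1 kcal/mol. Going from electronic energy to free energy (harmonic, 1 M) at B3LYP-D3(BJ)/ma-def2-SVP (with p functions on hydrogen) in a conductor-like polarizable continuum model of acetonitrile raises the barrier, counted from the separated molecules, by 10.5 kcal/mol. Both choices at once give a barrier in free energy (low modes after Grimme, 1 M) above the separated molecules at ωB97M-V/def2-TZVP//B3LYP-D3(BJ)/ma-def2-SVP (with p functions on hydrogen) in a conductor-like polarizable continuum model of acetonitrile that comes to 26.2 kcal/mol. Going from electronic energy to free energy (low modes after Grimme, 1 M) at B3LYP-D3(BJ)/ma-def2-SVP (with p functions on hydrogen) in a conductor-like polarizable continuum model of acetonitrile raises the barrier, counted from the separated molecules, by 11.6 kcal/mol.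

Next the geometries stay as they are and the level of theory changes. On the geometries optimised at B3LYP-D3(BJ)/ma-def2-SVP (with p functions on hydrogen), the saddle point's and those of the minima on both sides, the barrier in electronic energy above the separated molecules in a conductor-like polarizable continuum model of acetonitrile comes to 6.6 kcal/mol at B3LYP-D3(BJ)/ma-def2-SVP (with p functions on hydrogen), 6.5 kcal/mol at B3LYP-D3(BJ)/def2-TZVP, 9.8 kcal/mol at PBE0-D3(BJ)/def2-TZVP, 15.5 kcal/mol at ωB97X-D/def2-TZVP and 14.6 kcal/mol at ωB97M-V/def2-TZVP.

The step leads to the sulfonium cation and the bromide anion. The path ends with a reaction energy of -7.2 kcal/mol in electronic energy between the minima at the two ends of the path at ωB97M-V/def2-TZVP//B3LYP-D3(BJ)/ma-def2-SVP (with p functions on hydrogen) in a conductor-like polarizable continuum model of acetonitrile. The path also has a reaction energy of -7.3 kcal/mol in electronic energy between the minima at the two ends of the path at B3LYP-D3(BJ)/ma-def2-SVP (with p functions on hydrogen) in a conductor-like polarizable continuum model of acetonitrile. The two sides have a reaction energy of -7.7 kcal/mol in electronic energy between the separate, relaxed molecules of the two sides at ωB97M-V/def2-TZVP//B3LYP-D3(BJ)/ma-def2-SVP (with p functions on hydrogen) in a conductor-like polarizable continuum model of acetonitrile. The blind forecast of -4.0 kcal/mol for the reaction energy in electronic energy between the separate, relaxed molecules of the two sides at ωB97M-V/def2-TZVP//B3LYP-D3(BJ)/ma-def2-SVP (with p functions on hydrogen) in a conductor-like polarizable continuum model of acetonitrile came out 3.7 kcal/mol too high.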